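In the step `COC(=O)OC[CH2:1][C:8](=O)[CH:7]=[N+:4]=[N-:2]>>COC(=O)OC[CH2:1][CH:7]=[C:8]=O.[N:4]#[N:2]`, one bond has to be made, C1-C7, and two have to be broken, C1-C8 and C7-N4. The connections can be read from the drawing. C8 is the carbonyl carbon of a ketone, and it carries the methylene carbon C1 on one side and the diazo carbon C7 on the other. C7 bears one hydrogen and the chain of N4 and N2, with the formal positive charge on N4 and the formal negative charge on N2. C1 is joined to a second methylene group, whose oxygen leads on to the methyl carbonate group, and that group has no bond that changes. On the right of the arrow, C1 stands on C7, C8 has its oxygen and a double bond to C7, and N4 and N2 form a separate molecule of nitrogen. The whole chain has moved from C8 to the neighbouring carbon, the same carbon that has lost its nitrogen. C8-C7 gains double-bond character, and N4-N2 goes from a double to a triple bond.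

The step drawn here, read from left to right, is a Wolff rearrangement.

The drawn structures leave several matters open. How high is the barrier to this change? Where on the path does the transition state lie? Does C7-N4 break together with the changes at C1, or do the bonds change one after the other? Does the product end lie above or below the reactant end?

What follows is electronic energy at B3LYP-D3(BJ)/def2-SVP in the gas phase wherever nothing else is named, with each barrier counted from the minimum at the reactant end of the path. The bond orders are of Wiberg's kind, in the IAO basis and the charges are IAO charges. Each point of the path can be read through three bonds: the new one between C1 and C7, the old one between C1 and C8, and the one that ties C7 to N4. Where C1 and N4 stand relative to C7 on the climb comes out of a point on the reactant side of the saddle point: at 2% of the stretch of the path in which the bonds change the electronic energy at B3LYP-D3(BJ)/def2-SVP in the gas phase is 16.9 kcal/mol above the minimum at the reactant end of the path, with C1-C7 at 2.54 Å (bond order 0.01), C1-C8 at 1.54 Å (0.95), C7-N4 at 1.50 Å (1.14).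

The next thing to look at is the top of the path. The transition state comes at 40% of the stretch of the path in which the bonds change, and judged by how far the bond changes have come, the transition state is central. The climb to that saddle point is a barrier in electronic energy above the minimum at the reactant end of the path at B3LYP-D3(BJ)/def2-SVP in the gas phase that comes to 44.4 kcal/mol, alongside a barrier in electronic energy above the minimum at the reactant end of the path at ωB97M-V/def2-TZVP//B3LYP-D3(BJ)/def2-SVP in the gas phase that comes to 34.0 kcal/mol.

Next comes the question of sequence, with the bond to nitrogen compared in turn with each of the two bonds at C1. Along the path C1-C7 lags behind C7-N4, and along the path C7-N4 changes before C1-C8. The saddle point itself gives the same two comparisons. At the transition state, C1-C7 is less advanced than C7-N4, and at the transition state, C7-N4 is further along than C1-C8. A single mark on the stretch places each bond on a common scale. C7-N4 reaches half of its change at 18% of the stretch of the path in which the bonds change. For the two bonds at C1, C1-C7 reaches half of its change at 65% of that stretch, and C1-C8 reaches half of its change at 63% of that stretch.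

Attention then turns to C1, which is bonded to C8 in the reactant and to C7 in the product. A point on the product side of the saddle point gives all three bonds once more: at 75% of the stretch of the path in which the bonds change the electronic energy at B3LYP-D3(BJ)/def2-SVP in the gas phase is 27.4 kcal/mol above the minimum at the reactant end of the path, with C1-C7 at 1.83 Å (bond order 0.66), C1-C8 at 1.90 Å (0.30), C7-N4 at 2.69 Å (0.01).

At 75% of that stretch the path is not yet at its end: the energy there lies 50.8 kcal/mol above the minimum at the product end of the path. The step as drawn has a reaction energy in electronic energy between the minima at the two ends of the path at B3LYP-D3(BJ)/def2-SVP in the gas phase that comes to -23.4 kcal/mol. With the geometries unchanged, a better level, ωB97M-V/def2-TZVP, gives this step a reaction energy of -33.8 kcal/mol.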